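Which bonds change in the step drawn here, between which atoms, and what barrier does the calculation give for it? In `CC(C)[C:7](/[CH:5]=[CH:4]\[CH:8]=[CH:2]\C)=[C:9]=O>>CC(C)[C:7]1=[CH:5][CH:4]=[CH:8][C@@H:2](C)[C:9]1=O`, an isopropyl group sits on C7, next to the ketene carbon C9, and a methyl group and one hydrogen sit on C2, the end of the diene. As drawn, from left to right, this step is a six-electron ring closure of a dienylketene to a cyclohexa-2,4-dienone.

The reactant is one open chain. C9 is the central carbon of the ketene: it carries the oxygen by a double bond and is joined to C7 by another double bond. C7 bears the isopropyl group and is joined by a single bond to C5. The diene runs through C5, C4, C8 and C2, with double bonds at C5-C4 and C8-C2 and a single bond at C4-C8. C5, C4 and C8 each carry one hydrogen and no other group.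

One new bond appears: C9-C2 forms. Along the chain, C9-C7 drops to a single bond, C7-C5 rises to a double bond, C5-C4 drops to a single bond, C4-C8 rises to a double bond, and C8-C2 drops to a single bond. No bond breaks as drawn, no hydrogen changes its carbon, and the carbon-oxygen double bond stands on both sides.

The product holds a new six-membered carbocycle. In it C9 is a ring ketone carbon with single bonds to C2 and C7, and C2 is a stereocentre bearing the methyl group and one hydrogen.

Counted from the reactant at its lowest located minimum: electronic energies, gas phase, geometries from B3LYP-D3(BJ)/def2-SVP throughout. The barrier of this step: 11.6 kcal/mol at B3LYP/def2-SVP; 9.1 kcal/mol at B3LYP-D3(BJ)/def2-SVP; the move, -2.5 kcal/mol. Its class, 83 steps computed alike, has a median of -1.9 kcal/mol for that change, with eight of ten from -3.6 kcal/mol to -1.0 kcal/mol: this step lies inside that span. A next step of this class computed alike: its barrier at B3LYP/def2-SVP plus the class's median, give or take 1.7 kcal/mol, is what to expect at B3LYP-D3(BJ)/def2-SVP: it held in eight of ten or more of these steps. This step's own sum, 9.7 kcal/mol, misses its barrier at B3LYP-D3(BJ)/def2-SVP by 0.6 kcal/mol: within the allowance; with nothing added the two barriers lie 2.5 kcal/mol apart; this step is one of the 83 steps counted.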